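One group is changed between the two reactants, and nothing else: the acetyl(methyl)amino member, `CC(=O)N(C)[C:2]1=[CH:5][C:8](=[O:10])[C:7](=[O:4])[O:9]1`, has an acetyl(methyl)amino group on C2, and the formyl member, `O=C[C:2]1=[CH:5][C:8](=O)[C:7](=[O:4])[O:9]1`, has a formyl group on that same atom. Both are five-membered rings of C2, C5, C8, C7 and O9, with a double bond between C2 and C5 and carbonyl groups on C8 and C7. For the acetyl(methyl)amino member, the reaction is `CC(=O)N(C)[C:2]1=[CH:5][C:8](=[O:10])[C:7](=[O:4])[O:9]1>>CC(=O)N(C)[C:2]([CH:5]=[C:8]=[O:10])=[O:9].[C-:7]#[O+:4]`. Two bonds break, O9-C7 and C7-C8, and C7 departs with O4 as carbon monoxide, with C7-O4 rising to a triple bond. What remains of the ring opens into a chain: O9-C2 rises to a double bond, C5-C2 drops to a single bond and C8-C5 rises to a double bond.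

Where does the change sit relative to all this? C2 forms no new bond and breaks none, and its neighbour O9 is one end of a bond that breaks. The group stands next to O9-C7, on an atom whose own bonds change order. What has to be known, then? How high is the barrier in each member? How far has each breaking bond come at the transition state? What charge does O9 carry there?

The energies need a convention: the level is ωB97M-V/def2-TZVP//B3LYP-D3(BJ)/def2-SVP in the gas phase and the energies are given in electronic energy, unless something else is named; a barrier is counted from the reactant at its lowest located minimum. In the calculation, going from the acetyl(methyl)amino member to the formyl member raises the barrier in electronic energy above the reactant at its lowest located minimum at ωB97M-V/def2-TZVP//B3LYP-D3(BJ)/def2-SVP in the gas phase by 1.5 kcal/mol, from 22.9 kcal/mol to 24.4 kcal/mol. What do the energies at the level of the geometries say? The barrier in electronic energy above the reactant at its lowest located minimum at B3LYP-D3(BJ)/def2-SVP in the gas phase for the acetyl(methyl)amino member, 23.6 kcal/mol, and that for the formyl member, 24.2 kcal/mol, are about the same. And where does each step end? The reaction energy in electronic energy between the separate, relaxed molecules of the two sides at ωB97M-V/def2-TZVP//B3LYP-D3(BJ)/def2-SVP in the gas phase for the acetyl(methyl)amino member, 8.3 kcal/mol, and that for the formyl member, 7.8 kcal/mol, are about the same.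

Barriers are single numbers, and the bonds still have to be looked at one by one. For that, the charges are IAO charges and the bond orders are of Wiberg's kind, in the IAO basis, at B3LYP-D3(BJ)/def2-SVP. Where on the path does each transition state stand? The transition state is late in both members. Which breaking bond has moved further in each? O9-C7 is further along than C7-C8 at the transition state of the acetyl(methyl)amino member, and at the transition state of the formyl member, C7-C8 is less advanced than O9-C7.

Take O9-C7, the bond beside the changed group. How far has it come in one member against the other? The two members are about the same in the share of its change in bond order that O9-C7 has made and the charge on C8, all at the transition state. Then C7-C8, one atom along the ring from O9-C7. Has it come equally far? The share of its change in bond order that C7-C8 has made at the transition state of the formyl member, 51%, is smaller than that at the transition state of the acetyl(methyl)amino member, 58%.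

That leaves O9 itself, the ring atom bonded to C2. What charge does it carry at each transition state? The charge on O9 at the transition state of the acetyl(methyl)amino member, -0.46 e, is more negative than that at the transition state of the formyl member, -0.40 e. Does the charge on O9 go along with the barrier in this pair? In this pair the lower barrier in electronic energy above the reactant at its lowest located minimum at ωB97M-V/def2-TZVP//B3LYP-D3(BJ)/def2-SVP in the gas phase goes with the more negative charge on O9 at the transition state.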